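`C[C:3](=N)[CH3:4].O[OH:8]`

Two methyl groups and a doubly bonded nitrogen sit on C3 in the reaction `C[C:3](=N)[CH3:4].O[OH:8]>>[CH4:4].[H]/N=[C:3](/C)[O:8]O`. This step is classed by the bonds that change in it: a carbon-hydrogen bond forms, a carbon-oxygen bond forms, a carbon-carbon bond breaks and a hydrogen-oxygen bond breaks; the other members are steps that start from two molecules, taken from a public data set and computed anew, that share this pattern. In the steps of one class the same bonds change and the same ones share an atom; the members have at most 10 non-hydrogen atoms.

What are the two molecules? The first is the imine of acetone, and its nitrogen bears one hydrogen. C3 is the imine carbon, and C4 is the carbon of one of its two methyl groups, with three hydrogens of its own. The second molecule is hydrogen peroxide. O8 carries H8 and is joined to the other oxygen, which bears a hydrogen of its own.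

Which bonds change? There are four, all among C3, C4, O8 and H8. Two break: C4-C3, which joins the methyl group to the imine carbon, and O8-H8, which joins the peroxide to one of its hydrogens. Two form: C4-H8 and C3-O8. H8 passes from oxygen to carbon, and C3 exchanges a carbon neighbour for an oxygen neighbour. At the saddle point the reacting atoms C3, C4, H8 and O8 form a ring of four atoms.

What is new in the products? C4 now bears the former H8 as methane, `C`, and C3 bears O8 of a hydroperoxy group, `[H]/N=C(/C)OO`.

Barriers from the separated molecules, in electronic energy, in the gas phase, on geometries optimised at B3LYP-D3(BJ)/def2-SVP. Between B3LYP-D3(BJ)/def2-SVP and ωB97M-V/def2-TZVP this step's barrier moves by +9.3 kcal/mol: from 66.4 kcal/mol to 75.7 kcal/mol. The class's own record, 69 steps computed alike: a median move of +8.8 kcal/mol, eight of ten from +6.8 kcal/mol to +10.3 kcal/mol: this step lies inside that span. Take the barrier at B3LYP-D3(BJ)/def2-SVP of a next step computed alike and add the median of its class; the barrier at ωB97M-V/def2-TZVP should lie within 2.0 kcal/mol of that: in the class itself that held for eight of ten or more of the steps. For this step the sum of 66.4 kcal/mol and the median is 75.2 kcal/mol; the barrier at ωB97M-V/def2-TZVP is 75.7 kcal/mol, 0.5 kcal/mol away, within the allowance; without the median the distance is 9.3 kcal/mol. This step belongs to the 69 steps counted.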